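Groups on and next to the reacting atoms, straight off the drawing `C[S@@+:5]([CH2-:1])[CH2:6][CH2:9]c1ccco1>>C[S:5][CH3:1].c1coc([CH:9]=[CH2:6])c1`: S5 carries a methyl group and a formal plus charge, and C9 carries the furan ring through the ring carbon next to the oxygen. As drawn, from left to right, this step is an alpha',beta elimination of a free sulfonium ylide over five centres, the ylide carbon taking the beta hydrogen, giving an alkene and a sulfide.

The reactant `[CH2-:1][S@+:5](C)[CH2:6][CH2:9]c1ccco1` is a single molecule, neutral overall, with the formal minus charge on the methylene C1 right beside S5. Sulfur has three carbon neighbours here: the methyl group, C1 and C6. From S5 a two-carbon chain runs out, C6 then C9, each a methylene as drawn, and H9 is one of the two hydrogens on C9. The other side has two neutral molecules. `C[S:5][CH3:1]` is dimethyl sulfide: S5 now has two carbon neighbours, its old methyl group and C1, which has three hydrogens. `[CH2:6]=[CH:9]c1ccco1` is a vinylfuran, with C9 and C6 making up the vinyl group: C6 is the terminal methylene, and C9 has the ring and one hydrogen. New on the product side is the C1-H9 bond. Gone are C9-H9 and C6-S5. The C9-C6 bond rises to a double bond.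

Electronic energies in the gas phase are used throughout; one set of geometries, optimised at B3LYP-D3(BJ)/def2-SVP, serves both levels; each reaction energy is taken between the separate, relaxed molecules of the two sides. For this step the calculation gives a reaction energy of -35.6 kcal/mol at B3LYP-D3(BJ)/def2-SVP and of -33.9 kcal/mol at B3LYP-D3(BJ)/def2-TZVP; the shift is +1.7 kcal/mol. Within the class, over 50 counted steps, shifts run from +0.7 kcal/mol to +2.6 kcal/mol in eight cases of ten, with a median of +2.0 kcal/mol; this step is among those counted and lies inside that span. As to a further step of the class, add 2.0 kcal/mol to its reaction energy at B3LYP-D3(BJ)/def2-SVP to estimate the one at B3LYP-D3(BJ)/def2-TZVP, usually to within 1.3 kcal/mol, that span's farthest reach from its median; the margin tells how well the one level can stand in for the other in this class, not how accurate either is. Applied to this step, the rule turns -35.6 kcal/mol into -33.6 kcal/mol (plus 2.0 kcal/mol); at B3LYP-D3(BJ)/def2-TZVP the calculation gives -33.9 kcal/mol; the two values lie 0.3 kcal/mol apart, inside the margin.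

How often such an estimate holds was counted on some computed cases of the class; for further cases it may hold less often.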